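What could the forecaster see, and what was hidden from it? It could see the two reactants, `[CH2:1]=[CH2:4]` and `[H]/N=C/[C:9](=O)[C:2](=O)O`, and the single product, `[H]/N=C/[C:9](=O)[CH2:1][CH2:4][C:2](=O)O`. It was told which bonds change, and at what level and in what medium the answer was wanted. It saw no number of the calculation.

The drawn structures already say what has to happen. C4-C2 forms and C1-C9 forms. C2-C9 breaks. The reacting atoms C1, C4, C2 and C9 make a ring of four atoms at the transition state.

How high would such a step stand? The forecaster reasoned that a thermal exchange within four centres should be electronically unfavourable, since it thought that the orbitals could not overlap in phase all around the ring. It expected the barrier to be very high on that ground. The forecaster thought that the bond between the two carbonyl carbons should be a weak one, and it expected this to offset the height only in part. The forecaster judged that the alkene would offer no polarity to help.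

Where would the saddle point lie between the two sides? The forecaster pictured a central transition state. It expected the breaking bond to be stretched and the new bond to the keto carbon to be still long.

What has to be known to test the geometry? The three distances in the ring. The calculation gives C4-C2 at 2.29 Å and C1-C9 at 1.76 Å and C2-C9 at 1.95 Å at the transition state.

Distances alone leave open how much of each bond is there, and that question needs a definition: charges are IAO charges and bond orders are Wiberg bond orders in the IAO basis, at B3LYP-D3(BJ)/def2-SVP on the data set's geometries. On that footing the calculation gives a C1-C9 bond order of 0.60 at the transition state and a C2-C9 bond order of 0.46. For the other new bond it gives a C4-C2 bond order of 0.20. Between the two new bonds, C1-C9 is further along than C4-C2 at the transition state. What of the alkene bond itself? The calculation gives a C4-C1 bond order of 1.30 at the transition state. Over the ring as a whole, on average the three forming and breaking bonds stand at 43% of their change in bond order.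

Now the energies, and with them the question of what they refer to: energies are given in electronic energy at B3LYP-D3/TZVP in the gas phase, unless something else is named, and a barrier is counted from the separate reactants, each as the data set optimised it on its own. The energies are the RGD1 data set's own, at B3LYP-D3/TZVP; the set assigned the saddle point to this reaction with a trained classifier and reports no path followed from it at a DFT level; bond orders and charges are ours, at B3LYP-D3(BJ)/def2-SVP on the data set's geometries. For the climb the calculation gives a 54.4 kcal/mol barrier in electronic energy at B3LYP-D3/TZVP in the gas phase (above the separate reactants, each as the data set optimised it on its own). Between the two sides it gives a reaction energy of -35.5 kcal/mol in electronic energy at B3LYP-D3/TZVP in the gas phase (between the molecules of the two sides, each as the data set optimised it on its own). For the way back it gives a reverse barrier of 89.9 kcal/mol in electronic energy at B3LYP-D3/TZVP in the gas phase (above the product as the data set optimised it on its own).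

What became of each guess? On the height: the blind forecast of 68.0 kcal/mol for the barrier in electronic energy at B3LYP-D3/TZVP in the gas phase (above the separate reactants, each as the data set optimised it on its own) came out 13.6 kcal/mol too high. On the place of the saddle point: the blind forecast that the transition state would be central holds: the saddle point is central. On the new bond to the keto carbon: the blind forecast of 2.15 Å for C1-C9 at the transition state came out 0.39 Å too long. On the breaking bond: the forecast of 2.05 Å for C2-C9 came out 0.10 Å too long, which counts as a hit.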